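The forecaster pictured a group transfer through a ring of six atoms as its first reading of the two structures. Partner A is `N[CH2:1][CH2:3][OH:5]`, which bears C1, C3, O5 and H5, and partner B is `[CH2:4]=[NH:9]`, which bears C4 and N9. As drawn, C1 carries an amino group and is joined to C3, and C3 carries the hydroxyl group with O5 and H5; in partner B a double bond joins C4 to N9. Across the step, C1-C4 forms and H5-N9 forms, while C3-C1 breaks and O5-H5 breaks. C3-O5 rises to a double bond and C4-N9 drops to a single bond. The products are `C=O` and `NCCN`.

The forecaster reasoned that the transfer of a saturated carbon through such a ring should be much harder than the transfer of a hydrogen. The migrating carbon would have to bond to C3 and to C4 at once through a directional orbital, and that orbital should bridge the two atoms poorly. The forecaster expected the C3-C1 bond to resist cleavage, because that bond should be strong. The forecaster judged the help of the amino group on C1 to be small. The forecaster concluded that the step should be a difficult one. The forecaster reasoned that trading a carbon-nitrogen double bond for a carbon-oxygen double bond should be favourable. The transition state should then be central. The forecaster expected C1-C4 to be long and C3-C1 to be stretched, and both should stand well away from normal bonded distances.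

The level is ωB97M-V/def2-TZVP//B3LYP-D3(BJ)/def2-SVP in the gas phase and the energies are given in electronic energy, unless something else is named; a barrier is counted from the complex of the two partners. The first question is what the climb to the saddle point costs. In the calculation, with the saddle point and the minima on both sides kept as optimised at B3LYP-D3(BJ)/def2-SVP, the barrier in electronic energy above the complex of the two partners in the gas phase comes to 63.3 kcal/mol at B3LYP-D3(BJ)/def2-SVP, 70.6 kcal/mol at M06-2X/def2-TZVP and 71.2 kcal/mol at ωB97M-V/def2-TZVP. The blind forecast of 55.0 kcal/mol for the barrier in electronic energy above the complex of the two partners at ωB97M-V/def2-TZVP//B3LYP-D3(BJ)/def2-SVP in the gas phase came out 16.2 kcal/mol too low.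

The next question is what each partner pays to reach its transition-state shape. The electronic distortion energy of partner A at B3LYP-D3(BJ)/def2-SVP in the gas phase, 115.4 kcal/mol, is larger than that of partner B, 7.1 kcal/mol. Beside these figures stands an electronic interaction energy of -66.5 kcal/mol between the two distorted partners at the transition state at B3LYP-D3(BJ)/def2-SVP in the gas phase.

The geometry of the ring comes next, beginning with the carbon that changes its neighbour. The new carbon-carbon bond comes with a C1-C4 distance of 1.53 Å at the product end of the path and a C1-C4 distance of 2.36 Å at the transition state. The forecast of 2.20 Å for C1-C4 came out 0.16 Å too short. The carbon-carbon bond that breaks has a C3-C1 distance of 1.54 Å at the reactant end of the path and a C3-C1 distance of 2.10 Å at the transition state. The forecast of 2.05 Å for C3-C1 came out 0.05 Å too short, which counts as a hit. Between O5 and N9, the optimised structure places H5 with an O5-H5 distance of 1.46 Å and an H5-N9 distance of 1.10 Å.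

The ring can also be read through its electrons. The charges are IAO charges and the bond orders are of Wiberg's kind, in the IAO basis, at B3LYP-D3(BJ)/def2-SVP. Of the two new bonds, the bond order of H5-N9 at the transition state, 0.67, is larger than that of C1-C4, 0.31. Of the two bonds that break, the bond order of C3-C1 at the transition state, 0.48, is larger than that of O5-H5, 0.22. The two remaining bonds of the ring show a bond order of 1.48 for C3-O5 at the transition state and a bond order of 1.52 for C4-N9. On the transfer of charge, partner B has given up 0.11 e of charge at the transition state, and partner A has taken up 0.11 e of charge at the transition state. At the carbon in transit the calculation has C1 with a charge of -0.14 e at the reactant end of the path and C1 with a charge of -0.27 e at the transition state.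

Measured against the whole change of each bond, C1-C4 has made 31% of its change in bond order, and C3-C1 has made 52% of its change in bond order. For the two bonds to the hydrogen, H5-N9 has made 69% of its change in bond order, and O5-H5 has made 72% of its change in bond order. Along the path H5-N9 changes before C1-C4, and along the path O5-H5 changes before C1-C4. On average the four forming and breaking bonds stand at 56% of their change in bond order at the transition state. As to where the saddle point stands along the path, the blind forecast that the transition state would be central holds: the saddle point is central.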